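`C[C:3]1=[C:1](F)[CH2:6][N:2]=[N:9][CH2:8]1>>C[C:3]([C:1](F)=[CH2:6])=[CH2:8].[N:2]#[N:9]`

`C[C:3]1=[C:1](c2cccc(Cl)c2)[CH2:6][N:2]=[N:9][CH2:8]1>>C[C:3]([C:1](c1cccc(Cl)c1)=[CH2:6])=[CH2:8].[N:2]#[N:9]`

One class holds both reactions shown: taken from left to right as drawn, either one is a retro-Diels-Alder loss of dinitrogen from a 3,6-dihydropyridazine to a diene.

A single change separates the two structures: the fluoro member has a fluorine atom on C1, and the 3-chlorophenyl member has a 3-chlorophenyl group on that same atom. On the left-hand side of each reaction stands one molecule, a six-membered ring with two adjacent nitrogen atoms. The right-hand side holds two molecules, an open-chain diene and dinitrogen. The bonds change alike in both members. C6-N2 and C8-N9 break. C6-C1 rises to a double bond, and so does C3-C8. C1-C3 drops to a single bond. N9-N2 rises to a triple bond. On the left-hand side the changed group stands on C1, an atom whose own ring bonds change. C1 carries neither broken bond: these end at its neighbour C6 and at C8, one atom beyond C3. On the right-hand side the group stands on the same atom, now an inner carbon of the diene, double-bonded to C6 and singly bonded to C3. In the 3-chlorophenyl member the chlorine stands further off, on the phenyl ring, meta to the carbon bonded to C1.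

The four numbers rest on the structures optimised at B3LYP-D3(BJ)/def2-SVP; a reaction energy is, for both members, the difference between the separate, relaxed molecules of the two sides, left-hand side subtracted from right-hand side; neither the kind of energy nor the medium changes: each number is an electronic reaction energy in the gas phase; lower means further towards the negative; at 1.0 kcal/mol or less apart, two reaction energies are too close to call.

Taken at M06-2X/def2-TZVP, the reaction energy is -39.9 kcal/mol in the fluoro member's case and -35.6 kcal/mol in the 3-chlorophenyl member's: a difference of 4.3 kcal/mol, and the fluoro member lies lower.

The fluoro member has a reaction energy of -38.9 kcal/mol at ωB97M-V/def2-TZVP, the 3-chlorophenyl member one of -34.7 kcal/mol: the fluoro member is lower in reaction energy by 4.2 kcal/mol.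

The difference, the 3-chlorophenyl member's reaction energy less the fluoro member's, is itself a reaction energy: that of a formal exchange, the 3-chlorophenyl member's reaction run forwards and the fluoro member's run backwards.

On going from M06-2X/def2-TZVP to ωB97M-V/def2-TZVP the reaction energy of the fluoro member shifts by +1.0 kcal/mol, the one of the 3-chlorophenyl member by +0.9 kcal/mol; the difference was +4.3 kcal/mol and becomes +4.2 kcal/mol: a change of 0.1 kcal/mol.

In this class, where 315 pairs of 253 reactions are counted, 0.3 kcal/mol is the median size of a difference's change, 1.2 kcal/mol that of a reaction energy's shift; in eight pairs out of ten the change is 0.6 kcal/mol or less; a lower member can be named at M06-2X/def2-TZVP in 227 pairs: at ωB97M-V/def2-TZVP the same member is lower in 211, the other in none, and the call is too close in 16; this pair was itself counted.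

If a further pair from the class is to be judged, the difference at ωB97M-V/def2-TZVP can be put equal to the one at M06-2X/def2-TZVP, a rule that is off by 0.6 kcal/mol or less eight times out of ten; the lower member stays the lower in 211 of 227 pairs that can be ranked; one reaction energy alone shifts by 1.2 kcal/mol in the median, at least double the 0.3 kcal/mol of a difference; the 0.6 kcal/mol reflects how the differences scatter, not how accurate either level is.

In this pair the difference changes by 0.1 kcal/mol, within the rule's 0.6 kcal/mol; and the fluoro member keeps the lower reaction energy from M06-2X/def2-TZVP to ωB97M-V/def2-TZVP.

How often such an estimate holds was counted on some computed cases of the class; for further cases it may hold less often.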